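`CC/[CH:6]=[CH:1]/[CH:7]=[CH2:3].O=C[C:9](Cl)=[CH2:5]`

On C9 of `O=C[C:9](Cl)=[CH2:5]` sit a chlorine and a formyl group, while C5 is a bare methylene end. The diene carries an ethyl group on C6 in `CC/[CH:6]=[CH:1]/[CH:7]=[CH2:3]` and a trifluoromethyl group on C6 in `FC(F)(F)/[CH:6]=[CH:1]/[CH:7]=[CH2:3]`. C1 and C7, the inner carbons, bear only hydrogen, and C3 is a methylene end.

The two reactions are drawn as `CC/[CH:6]=[CH:1]/[CH:7]=[CH2:3].O=C[C:9](Cl)=[CH2:5]>>CC[C@H:6]1[CH:1]=[CH:7][CH2:3][CH2:5][C@@:9]1(Cl)C=O` and `FC(F)(F)/[CH:6]=[CH:1]/[CH:7]=[CH2:3].O=C[C:9](Cl)=[CH2:5]>>O=C[C@@:9]1(Cl)[C@@H:6](C(F)(F)F)[CH:1]=[CH:7][CH2:3][CH2:5]1`. C3-C5 and C6-C9 form in the same step, and a six-membered ring closes. C7-C1 rises to a double bond, while C1-C6, C3-C7 and C5-C9 each drops to a single bond. The one change therefore stands directly on C6, an atom that takes part in a new bond, and in the product it lies next to the carbon with the chlorine and the formyl group.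

What should that change do? The forecaster reasoned that the ethyl group would act as a weak donor and raise the diene's occupied frontier orbital. It reasoned that the trifluoromethyl group would pull electron density out of the diene and lower that orbital. The forecaster argued that this mismatch would be considerable, since the dienophile would gain nothing from a withdrawing diene. The forecaster assumed that any penalty from approaching C9 would be alike in the two members and would cancel. The forecaster concluded that the ethyl member would have the lower barrier, and it guessed a size for the gap.

The setting, unless another is named: electronic energy, ωB97M-V/def2-TZVP//B3LYP-D3(BJ)/def2-SVP, the gas phase, with a barrier measured from the separated molecules. The blind forecast that the ethyl member would have the lower barrier holds: the barrier in electronic energy above the separated molecules at ωB97M-V/def2-TZVP//B3LYP-D3(BJ)/def2-SVP in the gas phase for the ethyl member, 13.6 kcal/mol, is lower than that for the trifluoromethyl member, 16.8 kcal/mol. On the size of the gap, the blind forecast of 3.0 kcal/mol for the gap by which the ethyl member would lie below the other, both barriers taken in electronic energy above the separated molecules at ωB97M-V/def2-TZVP//B3LYP-D3(BJ)/def2-SVP in the gas phase, came out 0.2 kcal/mol too small, which counts as a hit. Set side by side, the barrier in electronic energy above the separated molecules at ωB97M-V/def2-TZVP//B3LYP-D3(BJ)/def2-SVP in the gas phase of the trifluoromethyl member lies 3.2 kcal/mol above that of the ethyl member.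

What do the two transition states look like? By bond order is meant the Wiberg bond order in the IAO basis, by charge the IAO charge, at B3LYP-D3(BJ)/def2-SVP. The varied group stands on C6, an end of C6-C9. How far has each new bond come? At the transition state of the ethyl member, C3-C5 is further along than C6-C9, and C3-C5 is further along than C6-C9 at the transition state of the trifluoromethyl member.

How evenly do the two bonds change? The calculation has a synchronicity of 0.50 at the transition state of the ethyl member and a synchronicity of 0.45 at the transition state of the trifluoromethyl member. The transition state is early in both members, and the two members are about the same in the mean share of their change in bond order that the two forming bonds have made, the charge on C3 and the charge on C5, all at the transition state.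

What charge sits on the two ends of C6-C9? At the substituted end, the charge on C6 at the transition state of the trifluoromethyl member, -0.19 e, is more negative than that at the transition state of the ethyl member, -0.08 e. At the other end, the charge on C9 at the transition state of the trifluoromethyl member, -0.06 e, is more positive than that at the transition state of the ethyl member, -0.09 e.

Where does the step end? The products are `CC[C@H]1C=CCC[C@@]1(Cl)C=O` for the ethyl member and `O=C[C@]1(Cl)CCC=C[C@@H]1C(F)(F)F` for the trifluoromethyl member. For these two, the reaction energy in electronic energy between the separate, relaxed molecules of the two sides at ωB97M-V/def2-TZVP//B3LYP-D3(BJ)/def2-SVP in the gas phase for the ethyl member, -46.3 kcal/mol, and that for the trifluoromethyl member, -45.7 kcal/mol, are about the same.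

A last look at the two barriers: the barrier in electronic energy above the separated molecules at B3LYP-D3(BJ)/def2-SVP in the gas phase for the ethyl member, 5.8 kcal/mol, is lower than that for the trifluoromethyl member, 7.8 kcal/mol.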